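I read the groups off the drawing. Here is the cyclopropyl member: `C[S:7][O:6][C:2](C)(C)[C:5]#[C:3]C1CC1>>C[S@:7](=[O:6])[C:3](C1CC1)=[C:5]=[C:2](C)C`. C2 carries two methyl groups and O6. S7 carries one methyl group and is bonded to O6. C5 stands between C2 and C3. The cyclopropyl ring sits on C3, and that is the one position that varies. The other member, `C[S:7][O:6][C:2](C)(C)[C:5]#[C:3]c1c(F)c(F)c(F)c(F)c1F`, has a pentafluorophenyl group on C3 and is otherwise the same.

Now the bonds. I commit to this: C3-S7 forms and C2-O6 breaks. C5-C2 rises to a double bond, O6-S7 rises to a double bond, and C3-C5 drops from a triple to a double bond. The five atoms C2, C5, C3, S7 and O6 make up the ring of the transition state. The change therefore sits directly on an atom that gains a bond.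

What would a look at the structures alone lead to? The forecaster pictured sulfur as the nucleophilic end and C3 as the electrophilic acceptor. It reasoned that electron density would build on C3 as the new bond formed. The forecaster expected a group on C3 that can soak up negative charge to lower the barrier. It judged the pentafluorophenyl group a strong acceptor through induction and conjugation. The forecaster thought the cyclopropyl group at best a weak donor, of no help to such a carbon. It concluded that the pentafluorophenyl member would have the lower barrier. It also guessed a definite size for the gap.

I need a convention for the energies: unless something else is named, an energy here is an electronic energy at ωB97M-V/def2-TZVP on geometries from B3LYP-D3(BJ)/def2-SVP in the gas phase and a barrier is counted from the minimum at the reactant end of the path. The blind forecast that the pentafluorophenyl member would have the lower barrier does not hold: the barrier in electronic energy above the minimum at the reactant end of the path at ωB97M-V/def2-TZVP//B3LYP-D3(BJ)/def2-SVP in the gas phase for the pentafluorophenyl member, 23.1 kcal/mol, is higher than that for the cyclopropyl member, 21.9 kcal/mol. On the size of the gap, the blind forecast of 3.0 kcal/mol for the gap by which the pentafluorophenyl member would lie below the other, both barriers taken in electronic energy above the minimum at the reactant end of the path at ωB97M-V/def2-TZVP//B3LYP-D3(BJ)/def2-SVP in the gas phase, came out 4.2 kcal/mol too large. Member against member, the barrier in electronic energy above the minimum at the reactant end of the path at ωB97M-V/def2-TZVP//B3LYP-D3(BJ)/def2-SVP in the gas phase of the cyclopropyl member lies 1.2 kcal/mol below that of the pentafluorophenyl member.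

I go to the transition states now. The varied group stands on C3. The bond to ask about is C3-S7. C3-S7 at the transition state of the cyclopropyl member, 2.37 Å, is shorter than that bond at the transition state of the pentafluorophenyl member, 2.43 Å. Then the bond that breaks. C2-O6 at the transition state of the pentafluorophenyl member, 1.92 Å, is shorter than that bond at the transition state of the cyclopropyl member, 2.00 Å.

I want one more measure, how far the bonds have changed. I fix what bond order means: bond orders are Wiberg bond orders in the IAO basis, at B3LYP-D3(BJ)/def2-SVP. For the two bonds as a pair, the two members are about the same in the mean share of their change in bond order that the two forming and breaking bonds have made and the synchronicity, all at the transition state. On the position along the path, the transition state is central in both members.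

Where does the step end? The reaction energy in electronic energy between the minima at the two ends of the path at ωB97M-V/def2-TZVP//B3LYP-D3(BJ)/def2-SVP in the gas phase for the pentafluorophenyl member, 0.5 kcal/mol, is higher than that for the cyclopropyl member, -0.6 kcal/mol.

I also check the two barriers with the method that gave the geometries. The cyclopropyl member has a barrier of 19.2 kcal/mol in electronic energy above the minimum at the reactant end of the path at B3LYP-D3(BJ)/def2-SVP in the gas phase for the cyclopropyl member. The pentafluorophenyl member has a barrier of 19.7 kcal/mol in electronic energy above the minimum at the reactant end of the path at B3LYP-D3(BJ)/def2-SVP in the gas phase for the pentafluorophenyl member.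

Does the C2-O6 distance at the transition state go with the barrier?

In this pair the lower barrier in electronic energy above the minimum at the reactant end of the path at ωB97M-V/def2-TZVP//B3LYP-D3(BJ)/def2-SVP in the gas phase goes with the longer C2-O6 distance at the transition state.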